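`FC(F)(F)O[c:6]1nc[cH:9][n:3][n:8]1.Clc1ccc(C[C:7]#[CH:2])cc1`

Two bonds have to be made here, C6-C2 and C9-C7, and two have to be broken, C6-N8 and N3-C9, in the reaction `FC(F)(F)O[c:6]1nc[cH:9][n:3][n:8]1.Clc1ccc(C[C:7]#[CH:2])cc1>>FC(F)(F)O[c:6]1nc[cH:9][c:7](Cc2ccc(Cl)cc2)[cH:2]1.[N:3]#[N:8]`. The step drawn here, read from left to right, is a Diels-Alder reaction of a triazine or pyridazine with an alkyne in which dinitrogen leaves in the same kinetic step. From the saddle point the path followed at this level leads down to the aromatic ring and dinitrogen; at the bicyclic adduct's geometry, far below the saddle point, it crosses a nearly flat shelf, falling only a little, without stopping at a minimum: on this path cycloaddition and loss of dinitrogen are one step.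

The ring partner, `FC(F)(F)O[c:6]1nc[cH:9][n:3][n:8]1`, is a six-membered ring of three nitrogens and three carbons. N3 and N8 are neighbours in it, N8 bonded to C6 and N3 bonded to C9. C6 stands between N8 and the remaining ring nitrogen and carries the trifluoromethoxy group through its oxygen. C9 carries a hydrogen and is para to C6. The other partner, `Clc1ccc(C[C:7]#[CH:2])cc1`, is a terminal alkyne, with C2 and C7 as the two carbons of the triple bond. C2 carries a hydrogen. C7 carries a methylene group, and that methylene is joined to a benzene ring with a chlorine para to it. New in `FC(F)(F)O[c:6]1[cH:2][c:7](Cc2ccc(Cl)cc2)[cH:9]cn1` is a pyridine ring, with C2 and C7 in the places that N8 and N3 held. The nitrogen of this new ring is the remaining ring nitrogen of the starting ring, bonded to C6. N3 and N8 leave as `N#N`.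

On geometries from B3LYP-D3(BJ)/def2-SVP throughout: electronic energies in the gas phase, with barriers from the separated molecules. This step's barrier reads 17.7 kcal/mol at B3LYP-D3(BJ)/def2-SVP and 21.5 kcal/mol at ωB97M-V/def2-TZVP, a move by +3.8 kcal/mol. The moves of 296 steps computed alike in its class have the median +4.1 kcal/mol; eight of ten moves range from +3.0 kcal/mol to +6.4 kcal/mol: this step lies inside that span. For a next step of this class computed alike, add the class's median to its barrier at B3LYP-D3(BJ)/def2-SVP and allow 2.3 kcal/mol either way for the barrier at ωB97M-V/def2-TZVP: no fewer than eight of ten counted steps lay within the allowance. Left as they are, this step's two barriers are 3.8 kcal/mol apart; after the median is added the sum, 21.8 kcal/mol, stands 0.3 kcal/mol away, within the allowance. The 296 steps counted include this step.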